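Groups at the reacting atoms, straight from the drawing: `Clc1ccccc1[C:6]#[N+:7][O-:3].COC(=O)[C:9]#[C:5]C(F)(F)F>>COC(=O)[c:9]1[c:6](-c2ccccc2Cl)[n:7][o:3][c:5]1C(F)(F)F`. The step drawn here, read from left to right, is a 1,3-dipolar cycloaddition of a nitrile oxide to an alkyne. In the nitrile oxide `[O-:3][N+:7]#[C:6]c1ccccc1Cl`, C6 is triple-bonded to N7 and N7 is bonded to O3; N7 bears the formal positive charge and O3 the formal negative charge. An ortho-chlorophenyl group sits on C6, with the chlorine on the ring carbon next to the one bonded to C6. In the alkyne `COC(=O)[C:9]#[C:5]C(F)(F)F`, C9 is triple-bonded to C5, and neither carbon has a hydrogen. C9 carries the methyl ester group through its carbonyl carbon, and C5 carries the trifluoromethyl group. Two bonds form. C6-C9 forms between the carbon bearing the aryl group and the carbon bearing the ester group; O3-C5 forms between the oxide oxygen and the carbon bearing the trifluoromethyl group. The product `COC(=O)[c:9]1[c:6](-c2ccccc2Cl)[n:7][o:3][c:5]1C(F)(F)F` is an isoxazole, a ring of five atoms in the order C9, C6, N7, O3, C5, and it has no formal charges. C6-N7 and C9-C5 are triple bonds on the left and bonds inside that ring on the right. At the saddle point, the reacting atoms C6, N7, O3, C5 and C9 form a ring of five atoms. The zero of every barrier is the separated molecules; the barriers told here are electronic energies, all at B3LYP-D3(BJ)/def2-SVP; a solvent model enters by single points alone, on the geometries optimised in the gas phase. This step's barrier is 3.6 kcal/mol in the gas phase and 4.2 kcal/mol in a conductor-like polarizable continuum model of acetonitrile; the shift with the change of medium is +0.6 kcal/mol. Among the steps counted for the class, 285 in all, eight of ten shifts lie from +1.1 kcal/mol to +2.9 kcal/mol, around a median of +2.0 kcal/mol; this step, itself counted, lies below that span. If a further step of this class is in question, the estimate of the barrier in the conductor-like model of acetonitrile is the value in the gas phase plus 2.0 kcal/mol, plus or minus 0.9 kcal/mol, the farthest that the span runs from its median; no error of a continuum model is in that margin, only the spread of the shift. For the step at hand, 3.6 kcal/mol plus 2.0 kcal/mol gives 5.6 kcal/mol, while the conductor-like model of acetonitrile gives 4.2 kcal/mol, so that 1.4 kcal/mol lies between the two, outside the margin; the barrier in the gas phase, left as it is, lies 0.6 kcal/mol from the value computed in the conductor-like model of acetonitrile: nearer than the rule's estimate.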